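On the left stands `Fc1cccc(/[CH:1]=[CH:6]\[CH2:5][SiH3:9])c1`. Its C1 carries one hydrogen and a benzene ring with a fluorine meta to that attachment, and a double bond joins C1 to C6. C6 holds one hydrogen and is bonded to C5, a methylene carbon that bears Si9, and Si9 has three hydrogens of its own. The ring and C5 are drawn cis across the double bond. On the right stands `Fc1cccc([C@@H:1]([CH:6]=[CH2:5])[SiH3:9])c1`. The step drawn here, read from left to right, is a 1,3-silyl shift of an allylsilane.

Set side by side, the two structures differ at three carbons and one silicon. Si9-C1 is the new bond on the product side, and Si9-C5 is gone, as the silyl group passes from C5 to C1. C5-C6 rises to a double bond, and C6-C1 drops to a single bond. In the product, C5 is a terminal methylene and C6 is the inner carbon of a vinyl group. C1 now bears four different groups: the fluorinated ring, the vinyl group, the silyl group and a hydrogen. It is a stereocentre, drawn as a single enantiomer, whereas the reactant has no stereocentre.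

Both levels are run on one set of geometries, from B3LYP-D3(BJ)/def2-SVP; reaction energies are differences between the reactant and the product, each at its lowest located minimum; the energies are electronic, in the gas phase. This step's reaction energy reads 6.3 kcal/mol at B3LYP/def2-SVP and 4.9 kcal/mol at B3LYP-D3(BJ)/def2-SVP; that is a shift of -1.4 kcal/mol. Within the class, over 227 counted steps, shifts run from -2.8 kcal/mol to -0.7 kcal/mol in eight cases of ten, with a median of -2.0 kcal/mol; among those counted, this step lies inside that span. On a further step of the class, the reaction energy at B3LYP-D3(BJ)/def2-SVP is estimated as the one at B3LYP/def2-SVP less 2.0 kcal/mol, usually to within 1.3 kcal/mol (how far that span reaches from its median); what the margin covers is the shift's spread among the counted steps, not the error of either level. Worked on this step, 6.3 kcal/mol less 2.0 kcal/mol makes 4.3 kcal/mol; the calculation at B3LYP-D3(BJ)/def2-SVP has 4.9 kcal/mol, a gap of 0.6 kcal/mol, inside the margin.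

How often such an estimate holds was counted on some computed cases of the class; for further cases it may hold less often.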